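Which bonds have to be made and which broken here, and between which labelled atoms? Here is the step as drawn: `C[C:1](=[CH2:6])[CH-:9][N+:2](c1ccncc1)=[CH2:4]>>C[C:1]1=[CH:9][N:2](c2ccncc2)[CH2:4][CH2:6]1`. The step drawn here, read from left to right, is a 1,5-electrocyclisation of a C-vinyl azomethine ylide. One bond has to be made, C4-C6, and none has to be broken. What is the reactant? It holds an open chain of five atoms, running C6, C1, C9, N2, C4, with a double bond drawn at each end of the chain, C1-C6 at one and N2-C4 at the other. C6 and C4 are the two methylene ends. C9 carries one hydrogen and the formal negative charge, and N2 carries the formal positive charge. C1 bears a methyl group, and N2 bears a pyridine ring, attached through the ring carbon opposite the pyridine nitrogen. What do you get? The product is a five-membered ring of C1, C9, N2, C4 and C6. C1-C6 drops to a single bond, N2-C4 drops to a single bond, and C9-C1 rises to a double bond. Where do the charges end up? The product carries no formal charge, and N2 has three single bonds, to C9, to C4 and to the pyridine ring. Every barrier is taken from the reactant at its lowest located minimum; the level is B3LYP-D3(BJ)/def2-SVP throughout, and the kind of energy is electronic; a solvent model enters by single points alone, on the geometries optimised in the gas phase. From a conductor-like polarizable continuum model of acetonitrile to the SMD (solvation model based on density) continuum model of acetonitrile this step's barrier goes from 7.2 kcal/mol to 6.8 kcal/mol; that makes a shift of -0.4 kcal/mol. In the class as counted, 169 steps, the shift of the barrier has -0.5 kcal/mol as its median and -0.6 kcal/mol to -0.3 kcal/mol as the span of eight in ten; this step belongs to those counted and lies within that span. As for a further step of this class, its barrier in the conductor-like model of acetonitrile less 0.5 kcal/mol stands for the one in the SMD model of acetonitrile, in most cases within 0.2 kcal/mol, the farthest that the span runs from its median; such a margin leaves each model's own error aside. With this step's own numbers the rule reads 7.2 kcal/mol less 0.5 kcal/mol, or 6.7 kcal/mol; the barrier computed in the SMD model of acetonitrile is 6.8 kcal/mol, so that 0.1 kcal/mol lies between the two, inside the margin; without the 0.5 kcal/mol of the rule the gap is 0.4 kcal/mol.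

How often such an estimate holds was counted on some computed cases of the class; for further cases it may hold less often.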